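Look at the two partners as drawn, and take the reacting atoms one at a time. In `[O-:7][N+:1]#[C:6]c1cccs1`, C6 carries a thiophene ring and is triply bonded to N1. N1 bears the positive formal charge and holds O7, which bears the negative one. In `C=CC[CH:8]=[CH2:2]`, C2 is a methylene end of a double bond. C8, the other end of that double bond, carries a methylene group joined to a second double bond, which stays untouched. What do you get when these two meet? Here is the step: `c1csc([C:6]#[N+:1][O-:7])c1.C=CC[CH:8]=[CH2:2]>>C=CC[C@H:8]1[O:7][N:1]=[C:6](c2cccs2)[CH2:2]1`. As drawn, from left to right, this step is a 1,3-dipolar cycloaddition of a nitrile oxide to an alkene. Now read the right-hand side: C6-C2 forms, O7-C8 forms, N1-C6 drops to a double bond, and C2-C8 drops to a single bond. The product holds a five-membered ring.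

So how high is the barrier? And when somebody quotes you "the barrier" of this one saddle point, which number do they mean? We need a convention to start from: unless something else is named, an energy here is an electronic energy at ωB97M-V/def2-TZVP on geometries from B3LYP-D3(BJ)/def2-SVP in the gas phase and a barrier is counted from the separated molecules. In the calculation, the step has a barrier that comes to 12.7 kcal/mol in electronic energy above the separated molecules at ωB97M-V/def2-TZVP//B3LYP-D3(BJ)/def2-SVP in the gas phase.

Now keep the structures and change the kind of energy, one move at a time. Next comes a barrier that comes to 13.4 kcal/mol in electronic energy with zero-point energy above the separated molecules at ωB97M-V/def2-TZVP//B3LYP-D3(BJ)/def2-SVP in the gas phase. Move on to enthalpy, and you read a barrier that comes to 13.1 kcal/mol in enthalpy above the separated molecules at ωB97M-V/def2-TZVP//B3LYP-D3(BJ)/def2-SVP in the gas phase. What about free energy? Here you meet a barrier that comes to 24.6 kcal/mol in free energy (harmonic, 1 atm) above the separated molecules at ωB97M-V/def2-TZVP//B3LYP-D3(BJ)/def2-SVP in the gas phase. Handle the low modes differently, and you reach a barrier that comes to 26.0 kcal/mol in free energy (low modes after Grimme, 1 atm) above the separated molecules at ωB97M-V/def2-TZVP//B3LYP-D3(BJ)/def2-SVP in the gas phase.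

One choice remains. A standard state fixes the concentration at which each dissolved species is counted, and a free energy depends on that choice. Change only the standard state, and you have a barrier that comes to 22.8 kcal/mol in free energy (harmonic, 1 M) above the separated molecules at ωB97M-V/def2-TZVP//B3LYP-D3(BJ)/def2-SVP in the gas phase. Keep that state and return to the low-mode treatment, and you arrive at a barrier that comes to 24.1 kcal/mol in free energy (low modes after Grimme, 1 M) above the separated molecules at ωB97M-V/def2-TZVP//B3LYP-D3(BJ)/def2-SVP in the gas phase.

What happens if you hold the geometries still and change the level instead? Set the values side by side: with the saddle point and the minima on both sides kept as optimised at B3LYP-D3(BJ)/def2-SVP, the barrier in electronic energy above the separated molecules in the gas phase comes to 8.5 kcal/mol at B3LYP-D3(BJ)/def2-SVP, 13.4 kcal/mol at B3LYP/6-31G(d), 15.4 kcal/mol at M06-2X/def2-TZVP, 13.1 kcal/mol at ωB97X-D/6-311+G(d,p) and 12.7 kcal/mol at ωB97M-V/def2-TZVP. Now measure each against the level that produced the geometries. To begin with, in electronic energy in the gas phase, the change from B3LYP-D3(BJ)/def2-SVP to B3LYP/6-31G(d)//B3LYP-D3(BJ)/def2-SVP raises the barrier, counted from the separated molecules, by 4.9 kcal/mol. Likewise, in electronic energy in the gas phase, the change from B3LYP-D3(BJ)/def2-SVP to M06-2X/def2-TZVP//B3LYP-D3(BJ)/def2-SVP raises the barrier, counted from the separated molecules, by 6.9 kcal/mol. And for the last of the three, in electronic energy in the gas phase, the change from B3LYP-D3(BJ)/def2-SVP to ωB97X-D/6-311+G(d,p)//B3LYP-D3(BJ)/def2-SVP raises the barrier, counted from the separated molecules, by 4.6 kcal/mol.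

Where does the step lead? The calculation finds a reaction energy that comes to -41.1 kcal/mol in electronic energy between the minima at the two ends of the path at B3LYP-D3(BJ)/def2-SVP in the gas phase. It also shows a reaction energy that comes to -49.8 kcal/mol in electronic energy between the minima at the two ends of the path at ωB97M-V/def2-TZVP//B3LYP-D3(BJ)/def2-SVP in the gas phase.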